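Question: for the rearrangement `C/[CH:3]=[CH:6]/C=[C:1](/O)[O:7]N>>C[CH:3]([O:7]N)[CH:6]1C=[C:1]1O`, how high is the barrier, how long are the two new bonds at the saddle point, and where on the path does that saddle point stand?

The forecaster thought at once of a shift of an oxygen substituent along the conjugated chain, joined to a ring closure in the same step. The drawn structures show what has to happen. In the reactant `C/[CH:3]=[CH:6]/C=[C:1](/O)[O:7]N` the aminooxy oxygen O7 is bonded to C1, the carbon that also bears the hydroxyl group. In the product `C[CH:3]([O:7]N)[CH:6]1C=[C:1]1O` O7 is bonded to C3, the carbon that bears the methyl group. C1-O7 breaks and C3-O7 forms. C1-C6 forms as well and closes a ring of three carbon atoms. That ring keeps one double bond, and the hydroxyl group stays on C1. C6-C3 drops to a single bond.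

The forecaster reasoned that such a small unsaturated ring would be costly to build. It reasoned that C1 and C6 would have to approach each other across a conjugated chain that should resist the bending. The forecaster judged the aminooxy oxygen to be a poorly supported leaving group, and it thought that C3 would be a reluctant acceptor for it. The forecaster assumed that the hydroxyl group on C1 would help the oxygen to depart, but it expected this help to fall short of the cost of the ring and of the lost conjugation. From this a barrier above those of common pericyclic reactions was expected. The forecaster reasoned further that the product should lie high in energy, so that the transition state should look like the product. It therefore expected both new bonds to be already rather short at the saddle point, and it expected the saddle point to come late.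

Now to the optimised structure, beginning with its geometry. The reacting atoms C1, C6, C3 and O7 form a ring of four atoms at the transition state, and the vibrational analysis returns a single imaginary frequency of 477i cm-1. Within that mode, C1-C6 makes up 67% of the stretching of the three forming and breaking bonds in the imaginary mode. The ring-closing contact comes out as a C1-C6 distance of 1.85 Å at the transition state, against a C1-C6 distance of 1.48 Å at the product end of the path. The blind forecast of 2.05 Å for C1-C6 at the transition state is 0.20 Å longer than the calculated value. The arriving oxygen is found with a C3-O7 distance of 1.96 Å, and the finished bond has a C3-O7 distance of 1.45 Å at the product end of the path. On this second contact, the blind forecast of 2.00 Å for C3-O7 at the transition state is 0.04 Å longer than the calculated value and counts as a hit. The bond that O7 gives up begins with a C1-O7 distance of 1.39 Å at the reactant end of the path and stands at the saddle point with a C1-O7 distance of 2.08 Å at the transition state.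

The energy is the next question, and a convention is needed for it: what follows is electronic energy at ωB97M-V/def2-TZVP on geometries from B3LYP-D3(BJ)/def2-SVP in the gas phase wherever nothing else is named, with each barrier counted from the minimum at the reactant end of the path. The product side is reached with a 39.6 kcal/mol reaction energy in electronic energy between the minima at the two ends of the path at ωB97M-V/def2-TZVP//B3LYP-D3(BJ)/def2-SVP in the gas phase. The climb itself amounts to a 96.4 kcal/mol barrier in electronic energy above the minimum at the reactant end of the path at ωB97M-V/def2-TZVP//B3LYP-D3(BJ)/def2-SVP in the gas phase. As to its height, the blind forecast of 55.0 kcal/mol for the barrier in electronic energy above the minimum at the reactant end of the path at ωB97M-V/def2-TZVP//B3LYP-D3(BJ)/def2-SVP in the gas phase lies 41.4 kcal/mol under the calculated value.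

What remains is how far the bonds have come at the top. For this, the charges are IAO charges and the bond orders are of Wiberg's kind, in the IAO basis, at B3LYP-D3(BJ)/def2-SVP. In the four-membered array one finds C1-C6 with a bond order of 0.49 at the transition state, C3-O7 with a bond order of 0.41 and C1-O7 with a bond order of 0.28. The former double bond appears as C6-C3 with a bond order of 1.35. The migrating oxygen carries -0.28 e on O7 at the reactant end of the path and -0.45 e on O7 at the transition state. The carbon that receives it carries -0.16 e on C3 at the reactant end of the path and 0.03 e on C3 at the transition state. Counted as progress, C1-C6 has covered 52% of the way to its product bond order, while C3-O7 has covered 43% of the way to its product bond order and C1-O7 has covered 72% of the way to its product bond order. For the two carbon-oxygen bonds, along the path C1-O7 changes before C3-O7. The path has a single stage, and on average the three forming and breaking bonds stand at 56% of their change in bond order at the transition state. Concerning the place of the saddle point on the path, the blind forecast that the transition state would be late does not hold: the transition state is central.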